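For the step `F[C:4]F.Br[C:3]1=[CH:2]CCCC1>>F[C:4]1(F)[C@@:3]2(Br)CCCC[C@@H:2]12`, which bonds have to be made and broken, and what does each side hold?

The step drawn here, read from left to right, is an addition of a singlet carbene to an alkene (cyclopropanation).

The bonds to be made are C4-C3 and C4-C2, both from the same carbon, C4. The drawing has no bond that breaks. C3-C2, the double bond of the left side, drops to a single bond. Two molecules stand on the left. One, `F[C:4]F`, is difluorocarbene: C4 carries two fluorine atoms and has only these two bonds. The other, `Br[C:3]1=[CH:2]CCCC1`, is a bromocyclohexene, a six-membered carbon ring with its one double bond between C3 and C2. C3 carries the bromine atom, C2 carries one hydrogen atom, and the remaining four ring carbons are methylene groups. One molecule stands on the right, `F[C:4]1(F)[C@@H:2]2CCCC[C@@:3]21Br`. In it C4, C3 and C2 form a three-membered ring, fused to the six-membered ring along C3-C2. C4 is now bonded to two fluorine atoms and two carbons. C3 has three carbon neighbours and the bromine atom, and C2 has three carbon neighbours and the hydrogen atom.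

Both levels are run on one set of geometries, from B3LYP-D3(BJ)/def2-SVP; the energies are electronic, in the gas phase; by reaction energy is meant the difference between the separate, relaxed molecules of the two sides. For this step the calculation gives a reaction energy of -50.2 kcal/mol at B3LYP-D3(BJ)/def2-SVP and of -40.5 kcal/mol at B3LYP-D3(BJ)/def2-TZVP; that is a shift of +9.7 kcal/mol. Among the 134 steps counted for this class, the median shift is +9.4 kcal/mol and eight of ten fall between +8.7 kcal/mol and +10.1 kcal/mol; this step is among those counted and lies inside that span. Given a further step of the class, the class's rule gives that step's reaction energy at B3LYP-D3(BJ)/def2-TZVP as the one at B3LYP-D3(BJ)/def2-SVP plus 9.4 kcal/mol, give or take 0.7 kcal/mol, as far as that span reaches from the median; such a margin covers the move from one level to the other and says nothing of the error left at the second. Worked on this step, -50.2 kcal/mol plus 9.4 kcal/mol makes -40.8 kcal/mol; the calculation at B3LYP-D3(BJ)/def2-TZVP has -40.5 kcal/mol, a gap of 0.3 kcal/mol, inside the margin.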